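We begin with the ring in which the bonds change, and we write up the step that holds it: `C/[CH:3]=[C:5](/C)[O:7][B:1](C)C.FC(F)[CH:8]=[O:6]>>C[C@H:3]([C:5](C)=[O:7])[C@@H:8](C(F)F)[O:6][B:1](C)C`. The step drawn here, read from left to right, is an aldol addition of a boron enolate to an aldehyde over a ring of six in which boron passes from the enolate's oxygen to the aldehyde's. Partner A is `C/[CH:3]=[C:5](/C)[O:7][B:1](C)C`, which bears B1, C3, C5 and O7, and partner B is `[O:6]=[CH:8]C(F)F`, which bears O6 and C8.

Going round from C3, we pass C5, O7, B1, O6 and C8, and the new bond C3-C8 closes a ring of six atoms. Two bonds form, C3-C8 and B1-O6, and one breaks, O7-B1. C5-O7 rises to a double bond. C3-C5 drops to a single bond, and O6-C8 drops to a single bond. Now the groups on the ring: C3 carries a methyl group, C5 carries another, B1 carries two, and C8 carries a difluoromethyl group.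

For all that comes next, the bond orders are of Wiberg's kind, in the IAO basis and the charges are IAO charges, at B3LYP-D3(BJ)/def2-SVP. Three questions go on the board. Which partner's HOMO faces the other's LUMO across the narrower gap? How far has each bond come at the saddle point? And where between the two ends of the path does that point lie?

Take the orbitals of the separate partners. The gap from the HOMO of partner B to the LUMO of partner A at B3LYP-D3(BJ)/def2-SVP, 8.3 eV, is larger than the gap from the HOMO of partner A to the LUMO of partner B at B3LYP-D3(BJ)/def2-SVP, 4.4 eV.

Now we move to the saddle point, where the ring is a boat, with 2.52 Å for C3-C8 and 1.65 Å for B1-O6 and 1.53 Å for O7-B1 at the transition state. At the ends of the path the calculation has a C3-C8 distance of 1.54 Å and a B1-O6 distance of 1.37 Å at the product end of the path, and an O7-B1 distance of 1.38 Å at the reactant end of the path. Bond by bond, C3-C8 has covered 24% of the way to its product bond order at the transition state. For the second new bond, B1-O6 has covered 49% of the way to its product bond order. For the bond that breaks, O7-B1 has covered 33% of the way to its product bond order. Over the whole ring, the three forming and breaking bonds have made 35% of their change in bond order on average, and the optimised structure has a synchronicity of 0.80 at the transition state. The saddle point is early.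

What moves as the system crosses this point? The structure has a single imaginary frequency of 127i cm-1, and of the stretching of the three forming and breaking bonds in the imaginary mode, C3-C8 makes up 82%.

That leaves the energy: how high is the climb, and where does the step end? The setting, unless another is named: electronic energy with zero-point energy, ωB97M-V/def2-TZVP//B3LYP-D3(BJ)/def2-SVP, the gas phase, with a barrier measured from the separated molecules. For the climb the calculation gives a 12.7 kcal/mol barrier at ωB97M-V/def2-TZVP//B3LYP-D3(BJ)/def2-SVP in the gas phase, in electronic energy with zero-point energy, above the separated molecules. The computed step ends with a -31.2 kcal/mol reaction energy at ωB97M-V/def2-TZVP//B3LYP-D3(BJ)/def2-SVP in the gas phase, in electronic energy with zero-point energy, between the separate, relaxed molecules of the two sides.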